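`CO[C:6]([O:7][CH2:4][C:2](Cl)=[CH2:9])=[S:5]>>CO[C:6](=[O:7])[S:5][CH2:9][C:2](Cl)=[CH2:4]`

`CO[C:6]([O:7][CH2:4][C:2](c1ccccc1)=[CH2:9])=[S:5]>>CO[C:6](=[O:7])[S:5][CH2:9][C:2](c1ccccc1)=[CH2:4]`

Read from left to right, both reactions drawn here are of one class: each is a [3,3] rearrangement of an O-allylic thiono compound to the S-allylic thiolo compound, drawn as one step.

A single group differs between the two reactants: the chloro member has a chlorine atom on C2, and the phenyl member has a phenyl ring on that carbon. The remainder of the two drawings is the same. Each reactant is an O-allylic thiono compound: C6 carries a methoxy group, a double bond to S5 and a single bond to O7, and O7 is joined to the methylene carbon C4. C4 is bonded to C2, and C2 is double-bonded to the terminal methylene carbon C9. In both reactions the new bond S5-C9 forms and the bond O7-C4 breaks, and the atoms S5, C6, O7, C4, C2 and C9 make up a reacting ring of six. C6-O7 rises to a double bond and S5-C6 drops to a single bond; C4-C2 rises to a double bond and C2-C9 drops to a single bond. The changed group stands on C2, next to both C4 and C9, the carbons at which a bond breaks and a bond forms. Each product is an S-allylic thiolo compound: the carbonyl carbon C6, still bearing its methoxy group, is bonded through S5 to the methylene carbon C9, C2 still carries its chlorine atom or phenyl ring, and C4 is now the terminal methylene carbon.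

The energies at both levels rest on the geometries optimised at B3LYP-D3(BJ)/def2-SVP; gaps of 1.0 kcal/mol or less are left uncalled; both members' barriers are counted from the reactant at its lowest located minimum; the numbers compared are electronic energies in the gas phase.

The barriers at M06-2X/def2-TZVP are 34.2 kcal/mol for the chloro member and 30.8 kcal/mol for the phenyl member; the phenyl member's is the lower by 3.4 kcal/mol.

At ωB97M-V/def2-TZVP the calculation gives 32.5 kcal/mol for the chloro member and 29.3 kcal/mol for the phenyl member; the gap is 3.2 kcal/mol, and the lower barrier is the phenyl member's.

The change from M06-2X/def2-TZVP to ωB97M-V/def2-TZVP moves the chloro member's barrier by -1.7 kcal/mol and the phenyl member's by -1.5 kcal/mol; taken as the phenyl member's barrier less the chloro member's, the gap is -3.4 kcal/mol at M06-2X/def2-TZVP and -3.2 kcal/mol at ωB97M-V/def2-TZVP, a move of 0.2 kcal/mol.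

Over 143 counted pairs, made of 121 reactions of this class, the same change of level moves a barrier by 1.2 kcal/mol in the median and a pair's gap by 0.2 kcal/mol, sizes without sign; eight of ten gaps move by 0.4 kcal/mol or less; of the 80 pairs whose gap is called at M06-2X/def2-TZVP, the order is kept at ωB97M-V/def2-TZVP by 73, turned round by none and too close to call for 7; this pair is among those counted.

Turning to a further pair of the class, take the gap at M06-2X/def2-TZVP as the estimate of the gap at ωB97M-V/def2-TZVP, usually to within 0.4 kcal/mol; the barriers themselves move at least twice as far: 1.2 kcal/mol in the median against 0.2 kcal/mol; the 0.4 kcal/mol comes from the spread of the gaps' moves and holds nothing of the error of either level.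

The gap of this pair moves by 0.2 kcal/mol, which lies within the 0.4 kcal/mol of eight in ten; the order of the two holds, with the phenyl member the lower at M06-2X/def2-TZVP as at ωB97M-V/def2-TZVP.

How often such an estimate holds was counted on some computed cases of the class; for further cases it may hold less often.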